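For the step `Fc1ccc([N:7]=[N+:1]=[N-:8])cc1.CS[C:6]#[C:4]C>>CS[c:6]1[n:8][n:1][n:7](-c2ccc(F)cc2)[c:4]1C`, which bonds change between which atoms, what barrier does the calculation give it, and what is to be allowed for on a next step of its class?

Two bonds have to be made, N7-C4 and N8-C6, and no bond has to be broken outright. As drawn, from left to right, this step is a 1,3-dipolar cycloaddition of an azide to an alkyne.

The azide is `[N-:8]=[N+:1]=[N:7]c1ccc(F)cc1`, and its reacting part is a chain of three nitrogen atoms, N7, N1 and N8. The chain is drawn with a double bond from N7 to N1 and a double bond from N1 to N8, with the positive formal charge on N1 and the negative formal charge on N8. N7 bears a benzene ring, and that ring carries a fluorine atom para to N7. N8 is the open end of the chain and bears no substituent.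

The alkyne is `C[C:4]#[C:6]SC`, and C4-C6 is its triple bond. C4 bears a methyl group. C6 bears a sulfur atom, and that sulfur bears a second methyl group. The two alkyne carbons carry different groups, so the azide can meet them in two ways. The step as drawn joins N7 to the carbon with the methyl group and N8 to the carbon with the sulfur.

The product `CS[c:6]1[n:8][n:1][n:7](-c2ccc(F)cc2)[c:4]1C` has one new five-membered ring, made up of C4, C6, N8, N1 and N7. In that ring N7 bears the fluorinated benzene ring, C4 the methyl group and C6 the methylthio group, while N1 and N8 bear no substituent.

Electronic energies in the gas phase, barriers from the separated molecules; both levels on geometries from B3LYP-D3(BJ)/def2-SVP. At B3LYP/def2-SVP this step's barrier is 22.0 kcal/mol, at B3LYP-D3(BJ)/def2-SVP 14.5 kcal/mol: a move by -7.5 kcal/mol. The 131 steps of its class computed alike show -6.6 kcal/mol in the median for that change, eight of ten between -8.0 kcal/mol and -5.2 kcal/mol: this step lies inside that span. In eight of ten or more of these steps the class's median, added to the barrier at B3LYP/def2-SVP, gave the barrier at B3LYP-D3(BJ)/def2-SVP to within 1.4 kcal/mol: on a next step of the class computed alike allow for that much. For this step too the sum came within the allowance: 15.4 kcal/mol, 0.9 kcal/mol from its barrier at B3LYP-D3(BJ)/def2-SVP; without the median added the miss is 7.5 kcal/mol; this step is itself among the 131 steps counted.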